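A: Faced with `C1CC(CC[N:5]1[C@@H](OC(C)=O)C)Cc1ccccc1.[CH2:4]([Br:6])C=C>>C=C[CH2:4][N@+:5]1([C@H](C)OC(C)=O)CC[C@H](Cc2ccccc2)CC1.[Br-:6]`, the forecaster thought of charge. The change drawn is a substitution of halide by a tertiary amine.

B: What did charge imply for the transition state?

A: The forecaster reasoned that two neutral partners would have to separate charge here. It expected a late transition state with much of that charge transferred.

B: Which features should ease the step?

A: The forecaster argued that the vinyl group next to C4 would help through overlap with the reacting carbon. C4 should also be open to attack, and bromide should be a good leaving group.

B: And what about the nitrogen side?

A: The forecaster judged N5 a poorer nucleophile than a simple trialkylamine. It reasoned that the acyloxy oxygen of the branch would withdraw electron density. The branch and the piperidine ring should also shield the nitrogen. The forecaster concluded with one figure for the barrier.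

B: What did it picture for the two changing bonds?

A: A late step should stretch C4-Br6 well beyond its normal length. N5-C4 should remain longer than in the product, and the branch at N5 should keep it slightly longer again.

B: Then on to the calculation. What are its terms?

A: For the energies, gas-phase electronic energy is meant, measured from the two partners' complex, except where stated. Both energies and geometries were obtained with a neural network potential named OrbMol v2.

B: What is the barrier?

A: The computation gives a barrier of 32.9 kcal/mol. The blind guess of 21.0 kcal/mol for the barrier ended up 11.9 kcal/mol too low. The path began from one initial conformer.

B: What holds the atoms together at the saddle point?

A: Here, GFN2-xTB provided charges and Wiberg bond orders. The transition state carries a bond order of 0.37 for N5-C4 in the transition structure beside a bond order of 0.42 for C4-Br6. The geometry around C4 has N5-C4-Br6 at 162° in the transition structure.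

B: What are the reference lengths on the two sides?

A: The reactant has C4-Br6 of length 1.96 Å in the path's first minimum, and the product has an N5-C4 separation of 1.52 Å at the product end.

B: Now N5-C4 in the transition state.

A: The optimised structure shows N5-C4 measuring 1.97 Å at the saddle. The guess of 2.08 Å for N5-C4 lay 0.11 Å too long.

B: What about the bond to bromine?

A: On the far side of C4 the computed structure has a C4-Br6 separation of 2.61 Å at the saddle point. The forecast of 2.52 Å for C4-Br6 was 0.09 Å too short. The potential aims to copy ωB97M-V with def2-TZVPD.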